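A: Read the groups off the drawing: `[H]/N=[C:2](\N)[C@:9](C)(N)[C:1](N)=[CH2:3]`. C9 is a quaternary carbon. It bears a methyl group, an amino group, the amidine carbon C2 and the enamine carbon C1. C2 carries an imino nitrogen and an amino nitrogen. C1 holds an amino group and is double-bonded to the terminal methylene carbon C3.

B: And the product?

A: `[H]/N=[C:2](\N)[CH2:3]/[C:1](N)=[C:9](\C)N`. There C2 sits on the methylene carbon C3, and the double bond lies between C1 and C9. C9 keeps its methyl group and its amino group.

B: So which bonds change?

A: Four. C2-C9 breaks. C3-C2 forms. C3-C1 drops to a single bond. C1-C9 rises to a double bond. The reacting atoms C2, C9, C1 and C3 make a ring of four atoms at the transition state.

B: What would one expect from the structures alone?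

A: A forecaster who saw no number reasoned from the two nitrogens on C2. It reasoned that the leaving amidine carbon could carry positive charge as its old bond stretched. The forecaster thought the three-carbon remainder could take up negative charge, with the methylene end expected to act as the nucleophile. It expected a polar saddle point, with the old bond largely broken and the new bond only beginning. The forecaster argued that charge separation would be costly without a medium, so it expected one saddle point with both partial bonds long. The forecaster judged that this polar help should keep an otherwise unfavourable shift of a carbon group feasible, though with a high barrier.

B: Then the geometry. How long are the two bonds at the saddle point?

A: The calculation gives C2-C9 at 1.69 Å and C3-C2 at 1.71 Å at the transition state.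

B: And against the forecast?

A: On the breaking bond: the forecast of 2.40 Å for C2-C9 is 0.71 Å longer than the calculated value. On the forming bond: the forecast of 2.30 Å for C3-C2 is 0.59 Å longer than the calculated value.

B: Lengths alone do not say how far each bond has changed. Which measure do you use?

A: A word on terms: by bond order is meant the Wiberg bond order in the IAO basis, by charge the IAO charge, at B3LYP-D3(BJ)/def2-SVP on the data set's geometries. The calculation gives C2-C9 with a bond order of 0.75 at the transition state and C3-C2 with a bond order of 0.74. On how far each has come: C2-C9 has made 19% of its change in bond order, and C3-C2 has made 77% of its change in bond order.

B: So which of the two is further along?

A: On the two changing bonds: the blind forecast that C2-C9 would be further along than C3-C2 at the transition state does not hold: at the transition state, C3-C2 is further along than C2-C9.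

B: What of the two bonds inside the three-carbon unit?

A: The calculation gives C3-C1 with a bond order of 1.13 at the transition state and C1-C9 with a bond order of 1.02.

B: The polar picture needs checking. Where does the charge sit?

A: The calculation finds a charge of 0.25 e on C2, a charge of -0.32 e on C3 and a charge of 0.09 e on C9.

B: Does the saddle point look like either side?

A: For the pair of bonds, on average the two forming and breaking bonds stand at 48% of their change in bond order. On its position, this is a central transition state.

B: Now the height. What is the convention?

A: For everything below, energies are given in electronic energy at B3LYP-D3/TZVP in the gas phase, unless something else is named, and a barrier is counted from the reactant as the data set optimised it on its own. Bond orders and charges are ours, at B3LYP-D3(BJ)/def2-SVP on the geometries of the RGD1 data set; the energies are that set's own, at B3LYP-D3/TZVP; the set assigned the saddle point to this reaction with a trained classifier, and it reports no path followed from it at a DFT level. The data set lists this step in the opposite direction: the side told here as the reactant is the one that it lists as the product, and the barrier told here is counted from the data set's own energies of the saddle point and of that side.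

B: How high, then?

A: The calculation gives a 72.9 kcal/mol barrier in electronic energy at B3LYP-D3/TZVP in the gas phase (above the reactant as the data set optimised it on its own).

B: And the forecast?

A: On the barrier: the blind forecast of 38.0 kcal/mol for the barrier in electronic energy at B3LYP-D3/TZVP in the gas phase (above the reactant as the data set optimised it on its own) lies 34.9 kcal/mol under the calculated value.

B: How do the two sides compare?

A: The calculation gives a reaction energy in electronic energy at B3LYP-D3/TZVP in the gas phase (between the molecules of the two sides, each as the data set optimised it on its own) that comes to -2.1 kcal/mol.

B: And the way back?

A: For the back reaction the calculation gives a reverse barrier in electronic energy at B3LYP-D3/TZVP in the gas phase (above the product as the data set optimised it on its own) that comes to 75.0 kcal/mol.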